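Student: If a paper quotes one barrier for this cycloaddition, how far does that number differ from one level of theory to another?

Tutor: Let us begin with the structures as drawn. The diene is `c1csc(/[CH:1]=[CH:7]/[CH:6]=[CH2:5])c1`. Its carbon chain runs C1, C7, C6, C5; a thiophene ring is attached to C1, while C5 is a plain methylene end. The other molecule is `O=C[CH:4]=[CH2:9]`, where the aldehyde group sits on C4 and C9 is the methylene end. The product is `O=C[C@H:4]1[CH2:5][CH:6]=[CH:7][C@@H:1](c2cccs2)[CH2:9]1`, a cyclohexene that bears the aldehyde group on C4 and the thiophene ring on C1.

Reading from one side to the other, two new bonds are needed: C5-C4 forms and C1-C9 forms. Within the diene, C5-C6 drops to a single bond and C7-C1 drops to a single bond, while C6-C7 rises to a double bond. In the other molecule, C4-C9 drops to a single bond. At the saddle point the reacting atoms form a ring of six atoms, the diene is s-cis and the approach is endo.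

The saddle point and the minima on both sides were optimised once; each further level is a single point on those structures. What is open, then? How high is the barrier at the level of the geometries? What does each of the other levels make of it? And which way, and by how much, does each one differ from the starting level?

Before any energy, the convention: the level is B3LYP-D3(BJ)/def2-SVP in the gas phase and the energies are given in electronic energy, unless something else is named; a barrier is counted from the separated molecules.

For the barriers themselves, keeping the structures of the saddle point and of the minima on both sides as B3LYP-D3(BJ)/def2-SVP gave them, the barrier in electronic energy above the separated molecules in the gas phase is 11.7 kcal/mol at B3LYP-D3(BJ)/def2-SVP, 22.6 kcal/mol at B3LYP/def2-SVP, 11.8 kcal/mol at B3LYP-D3(BJ)/6-31G(d), 15.0 kcal/mol at M06-2X/6-311+G(d,p), 9.5 kcal/mol at PBE0-D3(BJ)/def2-SVP and 12.7 kcal/mol at PBE0-D3(BJ)/def2-TZVP.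

The energy of reaction is a separate matter. To begin, the calculation finds a reaction energy of -37.4 kcal/mol in electronic energy between the separate, relaxed molecules of the two sides at B3LYP-D3(BJ)/def2-SVP in the gas phase. The second entry is a reaction energy of -28.7 kcal/mol in electronic energy between the separate, relaxed molecules of the two sides at B3LYP/def2-SVP//B3LYP-D3(BJ)/def2-SVP in the gas phase. Then we have a reaction energy of -37.0 kcal/mol in electronic energy between the separate, relaxed molecules of the two sides at B3LYP-D3(BJ)/6-31G(d)//B3LYP-D3(BJ)/def2-SVP in the gas phase. Next stands a reaction energy of -40.7 kcal/mol in electronic energy between the separate, relaxed molecules of the two sides at M06-2X/6-311+G(d,p)//B3LYP-D3(BJ)/def2-SVP in the gas phase. The remaining two entries are a reaction energy of -48.1 kcal/mol in electronic energy between the separate, relaxed molecules of the two sides at PBE0-D3(BJ)/def2-SVP//B3LYP-D3(BJ)/def2-SVP in the gas phase and a reaction energy of -41.7 kcal/mol in electronic energy between the separate, relaxed molecules of the two sides at PBE0-D3(BJ)/def2-TZVP//B3LYP-D3(BJ)/def2-SVP in the gas phase.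

Now the shifts of the barrier, in the same order of levels. Set against B3LYP-D3(BJ)/def2-SVP, B3LYP/def2-SVP//B3LYP-D3(BJ)/def2-SVP raises the barrier, counted from the separated molecules, by 10.8 kcal/mol, both in electronic energy in the gas phase. Set against B3LYP-D3(BJ)/def2-SVP, B3LYP-D3(BJ)/6-31G(d)//B3LYP-D3(BJ)/def2-SVP moves the barrier, counted from the separated molecules, by 0.1 kcal/mol, which counts as about the same, both in electronic energy in the gas phase. Set against B3LYP-D3(BJ)/def2-SVP, M06-2X/6-311+G(d,p)//B3LYP-D3(BJ)/def2-SVP raises the barrier, counted from the separated molecules, by 3.2 kcal/mol, both in electronic energy in the gas phase. Set against B3LYP-D3(BJ)/def2-SVP, PBE0-D3(BJ)/def2-SVP//B3LYP-D3(BJ)/def2-SVP lowers the barrier, counted from the separated molecules, by 2.3 kcal/mol, both in electronic energy in the gas phase. Set against B3LYP-D3(BJ)/def2-SVP, PBE0-D3(BJ)/def2-TZVP//B3LYP-D3(BJ)/def2-SVP moves the barrier, counted from the separated molecules, by 0.9 kcal/mol, which counts as about the same, both in electronic energy in the gas phase.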